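Which end of this dipole bonds to which end of the alkene, and how high is each barrier?

Let us start with the drawings. The dipole is `O=C1CC[N+:8](=[CH2:5])[N-:2]1`, a five-membered ring with a ring carbonyl group and two nitrogens side by side. N8 carries the formal positive charge and a double bond to the methylene end C5, which bears only hydrogens. N2 carries the formal negative charge and stands next to the ring carbonyl group. C5 and N2 are the reacting ends, and N8 is the middle atom. The alkene is `O=C(C(F)(F)F)[CH:1]=[CH2:4]`. Its double bond joins C1 and C4. C1 bears the trifluoroacetyl group, and C4 is a plain methylene end.

Two bonds form, and each end of the dipole can meet either end of the alkene. In one pairing C5-C1 and N2-C4 close, as in `O=C1CC[N+:8](=[CH2:5])[N-:2]1.O=C(C(F)(F)F)[CH:1]=[CH2:4]>>O=C1CC[N:8]2[CH2:5][C@@H:1](C(=O)C(F)(F)F)[CH2:4][N:2]12`, and the product is `O=C1CC[N:8]2[CH2:5][C@@H:1](C(=O)C(F)(F)F)[CH2:4][N:2]12`. In the other pairing C5-C4 and N2-C1 close, and the product is `O=C1CC[N:8]2[CH2:5][CH2:4][C@H:1](C(=O)C(F)(F)F)[N:2]12`. There the trifluoroacetyl group stands on the carbon joined to N2. C5-N8 and C1-C4 each drop to a single bond in both pairings. Each pairing comes in an endo and an exo shape, with the trifluoroacetyl group as the reference group. That makes four paths, named by the atom that the substituted carbon C1 meets: the endo and exo substituted carbon at carbon paths, and the endo and exo substituted carbon at nitrogen paths.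

Before any calculation, the forecaster reasoned that N2 would be the most nucleophilic end of the dipole and C4 the electrophilic end of the alkene. It expected a markedly higher barrier from the reverse pairing, which would set N2 against the less electrophilic C1. The forecaster judged that endo would edge out exo in both pairings. The forecaster expected that the barriers would rise in this sequence: endo substituted carbon at carbon, its exo twin, endo substituted carbon at nitrogen, exo substituted carbon at nitrogen.

For the energies, unless something else is named, barriers are counted from the separated molecules and given in electronic energy, in the gas phase, at ωB97M-V/def2-TZVP//B3LYP-D3(BJ)/def2-SVP. The blind forecast that the barriers would rise in the order the endo substituted carbon at carbon path, the exo substituted carbon at carbon path, the endo substituted carbon at nitrogen path and the exo substituted carbon at nitrogen path holds as far as the calculation tells them apart: in rising order of the barrier in electronic energy above the separated molecules at ωB97M-V/def2-TZVP//B3LYP-D3(BJ)/def2-SVP in the gas phase: the endo substituted carbon at carbon path, -4.0 kcal/mol; the exo substituted carbon at carbon path, 0.4 kcal/mol, and the endo substituted carbon at nitrogen path, 0.6 kcal/mol, about the same; the exo substituted carbon at nitrogen path, 3.5 kcal/mol.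

Now to the saddle points themselves. By bond order is meant the Wiberg bond order in the IAO basis, at B3LYP-D3(BJ)/def2-SVP. For the pairing of C5 with C1, the exo saddle point shows lengths of 2.70 Å for C5-C1 and 1.89 Å for N2-C4 at the transition state of the exo substituted carbon at carbon path. C5-C1 stands at 14% of its change in bond order, and N2-C4 stands at 49% of its change in bond order. Its endo twin shows lengths of 2.70 Å for C5-C1 and 1.89 Å for N2-C4 at the transition state of the endo substituted carbon at carbon path. C5-C1 stands at 11% of its change in bond order, and N2-C4 stands at 49% of its change in bond order. Set the two new bonds against each other: at the transition state of the exo substituted carbon at carbon path, C5-C1 is less advanced than N2-C4, and at the transition state of the endo substituted carbon at carbon path, C5-C1 is less advanced than N2-C4.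

The other pairing, with C5 meeting C4, has an exo saddle point with lengths of 2.05 Å for C5-C4 and 2.48 Å for N2-C1 at the transition state of the exo substituted carbon at nitrogen path. C5-C4 stands at 46% of its change in bond order, and N2-C1 stands at 19% of its change in bond order. The endo saddle point has lengths of 2.05 Å for C5-C4 and 2.63 Å for N2-C1 at the transition state of the endo substituted carbon at nitrogen path. C5-C4 stands at 44% of its change in bond order, and N2-C1 stands at 13% of its change in bond order. Here the two new bonds compare like this: at the transition state of the exo substituted carbon at nitrogen path, N2-C1 is less advanced than C5-C4, and C5-C4 is further along than N2-C1 at the transition state of the endo substituted carbon at nitrogen path.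

Where on the path do these saddle points stand? The transition state is early in all four paths.

And the products at the end of each path? In rising order of the reaction energy in electronic energy between the separate, relaxed molecules of the two sides at ωB97M-V/def2-TZVP//B3LYP-D3(BJ)/def2-SVP in the gas phase: the endo substituted carbon at carbon path, -44.2 kcal/mol, and the exo substituted carbon at carbon path, -44.2 kcal/mol, and the endo substituted carbon at nitrogen path, -43.7 kcal/mol, and the exo substituted carbon at nitrogen path, -43.7 kcal/mol, about the same.

The series as a whole has a range of 7.5 kcal/mol between the lowest and the highest value of the barrier in electronic energy above the separated molecules at ωB97M-V/def2-TZVP//B3LYP-D3(BJ)/def2-SVP in the gas phase in the series. Across the two pairings, the barrier in electronic energy above the separated molecules at ωB97M-V/def2-TZVP//B3LYP-D3(BJ)/def2-SVP in the gas phase of the endo substituted carbon at carbon path lies 4.6 kcal/mol below that of the endo substituted carbon at nitrogen path.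

Last comes the endo and exo pair at C5 and C1. The endo substituted carbon at carbon path is favoured over the exo substituted carbon at carbon path, of the paths computed, and the barrier in electronic energy above the separated molecules at ωB97M-V/def2-TZVP//B3LYP-D3(BJ)/def2-SVP in the gas phase of the endo substituted carbon at carbon path lies 4.4 kcal/mol below that of the exo substituted carbon at carbon path.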